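We start at the reactant end of the path, with the two partners as they are drawn, and we write the whole step on the board: `c1ccc([N-:5][N+:1]#[CH:4])cc1.CN(C)C(=O)[C:3]#[CH:7]>>CN(C)C(=O)[c:3]1[n:5](-c2ccccc2)[n:1][cH:4][cH:7]1`. On the left stands `[CH:4]#[N+:1][N-:5]c1ccccc1`. Let us read it atom by atom. A phenyl ring sits on N5, N5 is joined to N1, and N1 is triply bonded to C4, which carries one hydrogen. In the drawing N5 bears the negative charge and N1 the positive one. Its partner is `[CH:7]#[C:3]C(=O)N(C)C`, where C3 is triply bonded to C7, C3 carries the dimethylamide group and C7 carries a hydrogen.

The step drawn here, read from left to right, is a 1,3-dipolar cycloaddition of a nitrile imine to an alkyne.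

Now we turn to the right of the arrow. Two bonds form, C4-C7 and N5-C3. With both of them drawn in, a ring closes through C3, C7, C4, N1 and N5, a ring of five atoms. The phenyl ring stays on N5, and the dimethylamide group stays on C3, so these two groups stand on neighbouring ring atoms. The bonds C4-N1 and C7-C3, triple as drawn on the left, both lie inside that ring on the right.

We need our conventions on the board. Unless something else is named, an energy here is an electronic energy at B3LYP-D3(BJ)/def2-SVP in the gas phase and a barrier is counted from the complex of the two partners. Also, the bond orders are of Wiberg's kind, in the IAO basis.

Our eyes go to the pairs C4 and C7, N5 and C3. The point at 1% of the stretch of the path in which the bonds change has an electronic energy at B3LYP-D3(BJ)/def2-SVP in the gas phase of 4.7 kcal/mol above the complex of the two partners, with 2.58 Å for C4-C7 (bond order 0.09), 2.70 Å for N5-C3 (0.05).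

Where on this path does the transition state lie? 16% of the stretch of the path in which the bonds change lies before the transition state. Judged by how far the bond changes have come at the transition state, 14% on average (under 40% early, over 60% late), the transition state is early; the per cent of the stretch says where it lies on the way, which is another measure.

And how high is that saddle? In the calculation it stands at a barrier that comes to 7.0 kcal/mol above the complex of the two partners, in electronic energy at B3LYP-D3(BJ)/def2-SVP in the gas phase. Beside it we write a barrier that comes to 9.5 kcal/mol above the complex of the two partners, in electronic energy at ωB97M-V/def2-TZVP//B3LYP-D3(BJ)/def2-SVP in the gas phase. The path has a single stage.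

Do C4-C7 and N5-C3 change together or one after the other? Along the path N5-C3 lags behind C4-C7. C4-C7 is half changed at 38% of the stretch of the path in which the bonds change, and N5-C3 is half changed at 63% of that stretch.

We look once more at the two pairs of atoms, C4 and C7, N5 and C3, further along the path. The point at 50% of the stretch of the path in which the bonds change has an electronic energy at B3LYP-D3(BJ)/def2-SVP in the gas phase of 19.8 kcal/mol below the complex of the two partners, with 1.65 Å for C4-C7 (bond order 0.91), 2.31 Å for N5-C3 (0.45).

At 50% of that stretch the path is not yet at its end: the energy there lies 80.6 kcal/mol above the minimum at the product end of the path. The calculation gives a -100.4 kcal/mol reaction energy between the minima at the two ends of the path, in electronic energy at B3LYP-D3(BJ)/def2-SVP in the gas phase.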